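In `CC(C)(C)[C:4]1=[CH:3][CH:10]=[CH:5][CH2:6][S:2](=O)(=O)[CH2:1]1>>CC(C)(C)[C:4](/[CH:3]=[CH:10]\[CH:5]=[CH2:6])=[CH2:1].O=[S:2]=O`, the sulfonyl sulfur S2 bears two oxygens and stands between the methylene carbons C1 and C6, and the tert-butyl group sits on C4, the ring neighbour of C1. The step drawn here, read from left to right, is a cheletropic loss of sulfur dioxide from a 2,7-dihydrothiepine 1,1-dioxide to a hexa-1,3,5-triene whose middle double bond is cis along the chain. The reactant is a seven-membered ring of six carbons and one sulfur. Its two carbon-carbon double bonds, C3-C4 and C5-C10, are joined through the single bond C3-C10. C3, C10 and C5 each carry one hydrogen, and C4 carries none. The product side holds two molecules: the open-chain triene, whose six carbons run C1, C4, C3, C10, C5, C6, and sulfur dioxide, made up of S2 and its two oxygens. The bonds C1-S2 and C6-S2 break. Each of C1-C4, C3-C10 and C5-C6 rises to a double bond, and each of C3-C4 and C5-C10 drops to a single bond. C1 and C6 end as the two methylene termini of the chain, and the one substituent on that chain is the tert-butyl group at C4. Reaction energies are differences between the separate, relaxed molecules of the two sides; one set of geometries, optimised at B3LYP-D3(BJ)/def2-SVP, serves both levels; all energies are electronic energies in the gas phase. This step's reaction energy is 17.6 kcal/mol at B3LYP-D3(BJ)/def2-SVP and 23.6 kcal/mol at ωB97M-V/def2-TZVP: a shift of +6.0 kcal/mol. Among the 137 steps counted for this class, the shift has a median of +7.2 kcal/mol, eight of ten from +5.3 kcal/mol to +8.6 kcal/mol; this step, one of those counted, lies inside that span. On a further step of the class, the estimate of the reaction energy at ωB97M-V/def2-TZVP is the value at B3LYP-D3(BJ)/def2-SVP plus 7.2 kcal/mol, allowing 1.9 kcal/mol, as far as that span reaches from the median; that margin is on the change of level alone. Applied to this step, the rule turns 17.6 kcal/mol into 24.8 kcal/mol (plus 7.2 kcal/mol); at ωB97M-V/def2-TZVP the calculation gives 23.6 kcal/mol; 1.2 kcal/mol apart, inside the margin.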